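The forecaster could see two reactants, `CC(O)[CH:1]=[CH2:9]` and `C[C:4](=O)[OH:6]`, the single product `CC(O)[CH:1]([OH:6])[CH2:9][C:4](C)=O`, and the list of bonds that change. It could see no energy, no length and no geometry of the saddle point. The drawn structures say this much. C9 is the terminal alkene carbon and C1 the internal one, which bears the carbinol side chain. C4 is the carboxyl carbon of the acid and O6 its hydroxyl oxygen. Between reactants and product, C9-C4 forms, C1-O6 forms and C4-O6 breaks, while C1-C9 drops to a single bond. The four reacting atoms make up a ring of four atoms at the transition state.

From these structures the forecaster reasoned that a four-membered cyclic arrangement would be unfavourable in its orbitals. It reasoned further that the carbon-oxygen bond of the acid should be strong and costly to break. The alkene was thought to be neither strongly nucleophilic nor strongly electrophilic, and the forecaster reasoned that no catalyst or proton relay would help. The forecaster concluded that the barrier should be that of a forced addition of a sigma bond to an alkene. The forecaster pictured an acylium-like C4 attacked by the terminal alkene carbon. With a barrier of that kind, it expected C4-O6 to be substantially stretched at the transition state. It expected C9-C4 to be well advanced but incomplete there. The forecaster inferred that substantial breaking beside substantial forming should give a central transition state.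

The RGD1 data set gives the saddle point and the energies: electronic energies at B3LYP-D3/TZVP in the gas phase, each side as the set optimised it, each molecule on its own. Ours, on the set's geometries, are the bond orders (Wiberg, IAO basis) and the IAO charges, at B3LYP-D3(BJ)/def2-SVP. The set assigned the saddle point to this reaction with a trained classifier, and it reports no path followed from it at a DFT level.

The geometry of the four-atom ring comes first. For the new carbon-carbon contact the optimised saddle point has C9-C4 at 1.82 Å at the transition state. On that distance, the forecast of 1.85 Å for C9-C4 was 0.03 Å too long, which counts as a hit. The acid's own carbon-oxygen bond is the next to ask about, and the same structure shows C4-O6 at 1.65 Å. The forecast of 1.95 Å for C4-O6 was 0.30 Å too long. The remaining contact of the ring is that of the hydroxyl oxygen with the internal alkene carbon: C1-O6 at the transition state, 2.06 Å, is longer than C4-O6, 1.65 Å.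

Bond orders describe the same picture in another measure. The alkene bond keeps a bond order of 1.28 for C1-C9 at the transition state. As for the two forming bonds, the bond order of C9-C4 at the transition state, 0.57, is larger than that of C1-O6, 0.29. Expressed as shares of each bond's change between reactant and product, C9-C4 stands at 59% of its change in bond order at the transition state, and C1-O6 stands at 30% of its change in bond order. For the breaking bond, C4-O6 stands at 43% of its change in bond order. On average the three forming and breaking bonds stand at 44% of their change in bond order. Concerning the position of the saddle point between the two sides, the blind forecast that the transition state would be central holds: this is a central transition state.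

The energies remain. The data set records a reaction energy of -15.6 kcal/mol. For the back reaction there is a 62.1 kcal/mol reverse barrier above the product. In the forward direction the calculation gives a barrier of 46.4 kcal/mol above the separate reactants. Regarding this height, the blind forecast of 78.0 kcal/mol for the barrier was 31.6 kcal/mol too high. A second calculation, at the more reliable ωB97M-V/def2-TZVP//B3LYP-D3(BJ)/def2-SVP and with each molecule at its lowest located minimum, gives this step a forward barrier of 56.1 kcal/mol.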